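`O=C(C(F)(F)F)[C:6](CCC/[CH:7]=[CH:8]/[CH:9]=[CH2:4])=[CH2:1]`

A: Start with the groups on the reactant. C6 carries a carbonyl group that bears a trifluoromethyl group, and C6 is double-bonded to the methylene end C1. Here is the step as drawn: `O=C(C(F)(F)F)[C:6](CCC/[CH:7]=[CH:8]/[CH:9]=[CH2:4])=[CH2:1]>>O=C(C(F)(F)F)[C@:6]12CCC[C@H:7]1[CH:8]=[CH:9][CH2:4][CH2:1]2`.

B: What links that alkene to the rest of the chain?

A: Three methylene groups run from C6 to C7. C7 opens a diene: it is double-bonded to C8, C8 is joined by a single bond to C9, and C9 is double-bonded to the methylene end C4.

B: What sits on the diene carbons?

A: C7 bears the chain and one hydrogen, C8 and C9 bear one hydrogen each, and C4 bears two. C6 bears no hydrogen at all.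

B: Which ends meet in the product?

A: C4 is joined to C1, and C7 is joined to C6. Those are the two new bonds. The one carbon-carbon double bond left in the product is C9-C8.

B: What rings does that make?

A: C6, C7, C8, C9, C4 and C1 make a six-membered ring. C6, C7 and the three methylene carbons make a five-membered ring, and the two rings share C7-C6.

B: What are the neighbours of C6 and C7 in the product?

A: C6 has four carbon neighbours: the carbonyl carbon, C1, C7 and a methylene of the chain. C7 has C6, C8, a methylene of the chain and its hydrogen. The carbonyl group and the trifluoromethyl group take no part in the bond changes as drawn.

B: What does it cost to go from the open chain to these two rings?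

A: Each number in a solvent rests on single points at the gas-phase geometries, in electronic energy at B3LYP-D3(BJ)/def2-SVP, and is set against the gas phase; the barrier is counted from the minimum at the reactant end of the path; up to 0.5 kcal/mol counts as about the same. The calculation gives a barrier of 14.3 kcal/mol in the gas phase. In acetonitrile the conductor-like model lowers the barrier by 0.1 kcal/mol and SMD lowers it by 0.2 kcal/mol: both count as about the same as in the gas phase. In toluene the conductor-like model leaves the barrier unchanged to the tenth of a kcal/mol and SMD lowers it by 0.1 kcal/mol: both count as about the same as in the gas phase. Between the two solvents in the conductor-like model the barrier differs by 0.1 kcal/mol, which counts as about the same. The charges are IAO charges.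

B: The labelled atoms are the diene carbons C7, C8, C9 and C4 and the alkene carbons C6 and C1; at them C4-C1 and C7-C6 form, C4-C9, C8-C7 and C1-C6 drop to single bonds, and C9-C8 rises to a double bond.

A: At the transition state the labelled atoms bear about as much charge, signs aside, as at the reactant end of the path. Of every 100 steps computed alike whose labelled atoms bear about as much charge, signs aside, at the transition state, acetonitrile in the conductor-like model lowers the barrier in 46, leaves it about the same in 36 and raises it in 18: this step is one of the 36 with about the same barrier; in SMD acetonitrile leaves this step's barrier about the same.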